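`C[N:7]=[N+:1]=[N-:2].C[C:9]([N+](=O)[O-])=[CH2:4]>>C[N:7]1[N:1]=[N:2][C@:9](C)([N+](=O)[O-])[CH2:4]1`

`Clc1ccccc1[N:7]=[N+:1]=[N-:2].C[C:9]([N+](=O)[O-])=[CH2:4]>>C[C@:9]1([N+](=O)[O-])[N:2]=[N:1][N:7](c2ccccc2Cl)[CH2:4]1`

The two reactions drawn here belong to one class: read from left to right, each is a 1,3-dipolar cycloaddition of an azide to an alkene.

Both reactions use the same alkene, a three-carbon chain in which the methylene end, C4, is doubly bonded to C9, and C9 also carries a methyl group and a nitro group. The azide unit is also the same in both: a chain of three nitrogens, N7, N1 and N2, in which N7 bears the substituent, the central N1 carries a formal positive charge and the terminal N2 a formal negative charge. Two bonds form, in the same way in both reactions: N7-C4 joins the substituted azide nitrogen to the methylene end, and N2-C9 joins the terminal nitrogen to the carbon bearing the methyl and nitro groups. C4-C9 drops to a single bond, N7-N1 drops to a single bond, and no bond is drawn as breaking.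

One group differs. In the methyl member, N7 carries a methyl group. In the 2-chlorophenyl member, N7 carries a benzene ring with a chlorine atom on the ring carbon next to the one bonded to N7. The varied group therefore sits directly on an atom that gains a bond.

The products are triazolines, each a ring of five atoms: N7, N1, N2, C9 and C4. As drawn, the double bond of the ring lies between N1 and N2, and C9 is a stereocentre bearing the methyl and nitro groups.

A barrier means, for both members, the height above the separated molecules; one set of geometries, from B3LYP-D3(BJ)/def2-SVP, serves both levels; two barriers that lie 1.0 kcal/mol or less apart count as too close to call; electronic energy and the gas phase hold for every barrier here.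

The barriers at M06-2X/def2-TZVP are 16.9 kcal/mol for the methyl member and 18.0 kcal/mol for the 2-chlorophenyl member; the gap is 1.1 kcal/mol, and the lower barrier is the methyl member's.

The methyl member comes to a barrier of 15.2 kcal/mol at ωB97M-V/def2-TZVP, the 2-chlorophenyl member to one of 15.2 kcal/mol; no gap shows to the tenth: too close to call.

Going from M06-2X/def2-TZVP to ωB97M-V/def2-TZVP, the barrier of the methyl member moves by -1.7 kcal/mol, that of the 2-chlorophenyl member by -2.8 kcal/mol; the gap between the two, counted as the 2-chlorophenyl member's barrier less the methyl member's, changes from +1.1 kcal/mol to 0.0 kcal/mol, by 1.1 kcal/mol.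

Over 490 counted pairs, made of 505 reactions of this class, the median size of a barrier's move is 2.3 kcal/mol, that of a gap's move 0.2 kcal/mol; 0.4 kcal/mol or less holds for eight of ten gaps; counted over the 271 pairs whose gap is called at M06-2X/def2-TZVP: the same order at ωB97M-V/def2-TZVP in 256, the other order in none, too close to call in 15; this pair is among those counted.

Turning to a further pair of the class, take the gap at M06-2X/def2-TZVP as the estimate of the gap at ωB97M-V/def2-TZVP, usually to within 0.4 kcal/mol; a barrier by itself moves by 2.3 kcal/mol in the median, at least twice as far as a gap (0.2 kcal/mol); how true either level is lies outside these numbers.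

This pair's own move of the gap, 1.1 kcal/mol, lies beyond the 0.4 kcal/mol of eight in ten; the methyl member has the lower barrier at M06-2X/def2-TZVP; at ωB97M-V/def2-TZVP the two are too close to call.

How often such an estimate holds was counted on some computed cases of the class; for further cases it may hold less often.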